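How far apart do the two calculated barriers of this step lie, and what do I allow for on a next step of its kind?

Let us begin with what sits on and next to the reacting atoms in the reaction as drawn: `C/[N+:7]([CH2-:4])=[CH:2]/C#N.FC(F)(F)[C:6]#[CH:5]>>C[N:7]1[CH2:4][C:6](C(F)(F)F)=[CH:5][C@H:2]1C#N`. The step drawn here, read from left to right, is a 1,3-dipolar cycloaddition of an azomethine ylide to an alkyne.

The ylide, `C/[N+:7]([CH2-:4])=[CH:2]/C#N`, has three reacting atoms in a row: C4, N7 and C2. N7 is the middle atom. It carries the formal positive charge and, outside the reacting atoms, a methyl group. C4 is a methylene end with two hydrogens and the formal negative charge. C2 is joined to N7 by the drawn double bond, and it carries one hydrogen and a cyano group. The alkyne, `FC(F)(F)[C:6]#[CH:5]`, brings two reacting atoms. C5 is the terminal carbon with its one hydrogen, and C6 carries the trifluoromethyl group. The two carbon ends of the ylide differ, and so do the two ends of the alkyne, so the drawing has to say which end meets which.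

It pairs them like this: C2 bonds to C5, the alkyne carbon with the hydrogen, and C4 bonds to C6, the alkyne carbon with the trifluoromethyl group. Two bonds form, C2-C5 and C4-C6. C5-C6, a triple bond in the alkyne, is a double bond in the product, and C2-N7, drawn as a double bond in the ylide, becomes a single bond.

The product, `C[N:7]1[CH2:4][C:6](C(F)(F)F)=[CH:5][C@H:2]1C#N`, has a new five-membered ring of N7, C4, C6, C5 and C2, and it carries no formal charges. N7 is a neutral ring nitrogen with its methyl group, and C2 is a stereocentre bearing the cyano group and one hydrogen.

Geometries from B3LYP-D3(BJ)/def2-SVP; on them electronic energies in the gas phase, barriers from the complex of the two partners. Counted from the separated molecules this step's barrier at B3LYP-D3(BJ)/def2-SVP is negative, -4.6 kcal/mol: the two first bind to a complex 8.7 kcal/mol below them, and the saddle point still lies below where they started; so the barriers here count from that complex. The depth of the complex is no sharp number here: in a double-zeta basis close partners borrow each other's basis functions, and that lowers both the complex and the transition state by a few kcal/mol against the separated molecules. Between B3LYP-D3(BJ)/def2-SVP and ωB97M-V/def2-TZVP this step's barrier moves by +0.5 kcal/mol: from 4.1 kcal/mol to 4.6 kcal/mol. In its class, 137 steps computed alike, the same change comes to +1.1 kcal/mol in the median and to between 0.0 kcal/mol and +1.7 kcal/mol in eight of ten: this step lies inside that span. Add the class's median to a barrier at B3LYP-D3(BJ)/def2-SVP: in eight of ten or more of these steps the sum lay within 1.1 kcal/mol of the barrier at ωB97M-V/def2-TZVP; on a next step of the class allow for as much. For this step the sum is 5.2 kcal/mol and the barrier at ωB97M-V/def2-TZVP 4.6 kcal/mol: 0.6 kcal/mol apart, within the allowance; with nothing added the two barriers lie 0.5 kcal/mol apart; this step is itself among the 137 steps counted.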